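A: Start from the drawing, `[H]/N=C1/C[C@@:4]2(C)[CH-:1][N@@H+:3]12`. N3 is a positively charged nitrogen that carries one hydrogen and belongs to two rings. In the three-membered ring it is joined to C1 and to C4. Through the other ring it is joined to the carbon that bears the exocyclic imine.

B: And its two neighbours in the small ring?

A: C1 is a carbon with one hydrogen and a formal negative charge. C4 is a quaternary carbon: it holds a methyl group, C1, N3 and the ring methylene that leads round to the imine carbon.

B: So plus and minus sit side by side in a ring of three atoms. Where does it end?

A: At `[H]/N=C1/C[C:4](C)=[CH:1][NH:3]1`. N3-C4 breaks, and that opens both small rings into a single ring of five atoms. C4-C1 rises to a double bond, and both formal charges are gone. The methyl group stays on C4, the hydrogen stays on N3.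

B: The reacting atoms are just those three, then. What do we want to learn?

A: How high is the climb? Where on the way does the saddle point stand? How long is the breaking bond at each end of the stretch, and how much of it is left there?

B: Fix the language before any figure appears.

A: Two conventions. For bonding, by bond order is meant the Wiberg bond order in the IAO basis. For energies, barriers are counted from the minimum at the reactant end of the path; unless something else is named they are given in electronic energy, in the gas phase, at B3LYP-D3(BJ)/def2-SVP.

B: Then go to the reactant end and look at the bond between nitrogen and the quaternary carbon.

A: The calculation gives this starting picture of the small ring: 1% into the stretch of the path in which the bonds change, the electronic energy at B3LYP-D3(BJ)/def2-SVP in the gas phase stands at 1.4 kcal/mol above the minimum at the reactant end of the path; N3-C4 is 1.56 Å long (bond order 0.79).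

B: Next thing to look for is the top. Where is it?

A: According to the calculation, the transition state comes at 51% of the stretch of the path in which the bonds change. In addition, judged by how far the bond changes have come, the transition state is central.

B: And the breaking bond itself, where does it pass its midpoint?

A: The calculation finds that N3-C4 reaches half of its change at 60% of the stretch of the path in which the bonds change.

B: Is there any resting place on the way?

A: By the calculated path, the path runs in one stage.

B: Now the height.

A: The calculation gives a barrier in electronic energy above the minimum at the reactant end of the path at B3LYP-D3(BJ)/def2-SVP in the gas phase that comes to 5.7 kcal/mol.

B: Is there a second opinion on the same geometries?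

A: Yes, the calculation also yields a barrier in electronic energy above the minimum at the reactant end of the path at ωB97M-V/def2-TZVP//B3LYP-D3(BJ)/def2-SVP in the gas phase that comes to 7.0 kcal/mol.

B: Then walk on past the top to the product end. What remains between N3 and C4 there, and where is the energy?

A: For the opened ring the calculation gives the following state: 97% into the stretch of the path in which the bonds change, the electronic energy at B3LYP-D3(BJ)/def2-SVP in the gas phase stands at -4.9 kcal/mol above the minimum at the reactant end of the path; N3-C4 is 1.96 Å long (bond order 0.14).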